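I start from the drawing: `COC(=O)[N:6]=[N+:4]=[N-:5].FC(F)[C:7]#[CH:3]>>COC(=O)[n:6]1[n:4][n:5][cH:3][c:7]1C(F)F`. The azide `COC(=O)[N:6]=[N+:4]=[N-:5]` carries the ester group on N6. The alkyne `[CH:3]#[C:7]C(F)F` has hydrogen on C3 and the difluoromethyl group on C7. The other member uses the alkyne `[CH:3]#[C:7]c1ncco1`, with an oxazol-2-yl ring on C7 in that same place. Everything else stays as drawn. Two bonds form: N6-C7 and N5-C3. The one change therefore sits directly on an atom that gains a bond.

Now the expectation from the structures alone. The forecaster reasoned that the ester group would drain density from the nitrogen chain and that the alkyne should donate into the empty orbital of the azide. The forecaster expected the difluoromethyl group to lower the occupied level of the alkyne, with no pi system to conjugate. The forecaster expected the oxazol-2-yl ring to raise that level and to spread what develops on C7 into the ring. It reasoned that the electronic gain should outweigh the cost of bending. The forecaster concluded that the oxazol-2-yl member would have the lower barrier, and it guessed a definite size for the gap.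

I need energies now. Unless something else is named, an energy here is an electronic energy at ωB97M-V/def2-TZVP on geometries from B3LYP-D3(BJ)/def2-SVP in the gas phase, and a barrier is counted from the separated molecules. On the direction of the change, the blind forecast that the oxazol-2-yl member would have the lower barrier does not hold: the barrier in electronic energy above the separated molecules at ωB97M-V/def2-TZVP//B3LYP-D3(BJ)/def2-SVP in the gas phase for the difluoromethyl member, 19.3 kcal/mol, is lower than that for the oxazol-2-yl member, 20.4 kcal/mol. The blind forecast of 2.5 kcal/mol for the gap by which the oxazol-2-yl member would lie below the other, both barriers taken in electronic energy above the separated molecules at ωB97M-V/def2-TZVP//B3LYP-D3(BJ)/def2-SVP in the gas phase, came out 3.6 kcal/mol too large. The barrier in electronic energy above the separated molecules at ωB97M-V/def2-TZVP//B3LYP-D3(BJ)/def2-SVP in the gas phase of the oxazol-2-yl member lies 1.1 kcal/mol above that of the difluoromethyl member.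

I move to the transition states. By bond order is meant the Wiberg bond order in the IAO basis, by charge the IAO charge, at B3LYP-D3(BJ)/def2-SVP. The group sits on C7. I take N6-C7 now. N6-C7 at the transition state of the difluoromethyl member, 2.19 Å, is shorter than that bond at the transition state of the oxazol-2-yl member, 2.27 Å. Then I go to the other end of the alkyne, to N5-C3. N5-C3 at the transition state of the oxazol-2-yl member, 2.06 Å, is shorter than that bond at the transition state of the difluoromethyl member, 2.15 Å.

I set the two bonds side by side inside each member. In the difluoromethyl member, N6-C7 at the transition state of the difluoromethyl member, 2.19 Å, is longer than N5-C3, 2.15 Å. In the oxazol-2-yl member, N6-C7 at the transition state of the oxazol-2-yl member, 2.27 Å, is longer than N5-C3, 2.06 Å. Placing both on the path comes next. The transition state is early in both members.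

Charges are my next stop, starting at the atom that bears the group. The charge on C7 at the transition state of the difluoromethyl member, -0.02 e, is more negative than that at the transition state of the oxazol-2-yl member, 0.01 e. I check the other reacting atoms. The two members are about the same in the charge on N6, the charge on N5 and the charge on C3, all at the transition state.

I follow the step to its end. The reaction energy in electronic energy between the separate, relaxed molecules of the two sides at ωB97M-V/def2-TZVP//B3LYP-D3(BJ)/def2-SVP in the gas phase for the difluoromethyl member, -68.5 kcal/mol, is lower than that for the oxazol-2-yl member, -64.3 kcal/mol. I also want the second set of barriers. The barrier in electronic energy above the separated molecules at B3LYP-D3(BJ)/def2-SVP in the gas phase for the oxazol-2-yl member, 13.5 kcal/mol, is higher than that for the difluoromethyl member, 12.4 kcal/mol.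

Does the N5-C3 distance at the transition state go with the barrier in this pair?

In this pair the lower barrier in electronic energy above the separated molecules at ωB97M-V/def2-TZVP//B3LYP-D3(BJ)/def2-SVP in the gas phase goes with the longer N5-C3 distance at the transition state.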